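`C(F)(F)(F)c1cc(nc2c1c(nn2Cc1cn(nn1)-c1cc([N+](=O)[O-])c(OC[CH:5]=[CH2:7])[c:8]c1)N)-c1ccccc1`

C5-C8 is the bond we have to make in this step: `C(F)(F)(F)c1cc(nc2c1c(nn2Cc1cn(nn1)-c1cc([N+](=O)[O-])c(OC[CH:5]=[CH2:7])[c:8]c1)N)-c1ccccc1>>FC(F)(c1cc(nc2n(nc(c12)N)Cc1nnn(-c2c[c:8]3[C@H:5]([CH2:7])COc3c(c2)[N+]([O-])=O)c1)-c1ccccc1)F`. No bond has to break outright, and C7-C5 becomes a single bond. What sits on or next to the reacting atoms? On the left of the arrow, C8 is an aryl carbon with an unpaired electron and no hydrogen. Its neighbour on the ring bears the oxygen of the allyl ether, and the nitro group stands on the other side of that oxygen-bearing carbon. From the oxygen, a methylene group joins on to C5, which is double-bonded to C7. The triazole on the aryl ring carries the rest of the molecule, with its phenyl and trifluoromethyl groups, and none of those atoms carries a label. Of the two alkene carbons, the drawing has C5, the inner one, joined to C8, and C7, the outer one, left as a methylene carbon with the unpaired electron. The new ring holds the oxygen. In kind, the step is a closure of a five-membered ring by an aryl radical on an allyl group.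

We take the double bond as our reference: the calculation finds C7-C5 of length 1.32 Å at the reactant end of the path. What does the transition state look like: how far apart are C5 and C8, and how long is C7-C5? The computed structure shows C5-C8 measuring 2.32 Å at the saddle point and C7-C5 at 1.34 Å at the saddle point. On the right of the arrow, we read C5-C8 at 1.52 Å at the path's end and C7-C5 at 1.48 Å at the product end of the path.

How high is the climb, and where does the step come out? For the energies, barriers start from the minimum at the start of the path, in gas-phase free energy (Grimme's treatment of low modes, at 298 K and 1 atm). The coordinates and energies were taken from OrbMol v2 (a neural network potential). The ring closure has a barrier of 2.3 kcal/mol. For the whole step, the computation gives a -34.4 kcal/mol reaction energy from the first minimum to the last. The path was followed from one initial conformer. The potential was trained to match ωB97M-V with def2-TZVPD.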